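The step as drawn is `C1COC([Se:3]C2OCCO2)O1.C[C:7](=[O:6])[O:5][OH:2]>>C1COC([Se:3](C2OCCO2)=[O:2])O1.C[C:7]([OH:6])=[O:5]`. The step drawn here, read from left to right, is an oxidation of a selenide to the selenoxide by a peracid.

The selenide `C1COC([Se:3]C2OCCO2)O1` consists of two identical five-membered rings, each holding two oxygens and three carbons. Both rings are attached to Se3 through the carbon that lies between the two ring oxygens. In the peracid `C[C:7](=[O:6])[O:5][OH:2]`, a methyl group stands on C7. C7 holds O6 by a double bond and O5 by a single bond, and O5 is linked to O2, which bears H2. On the product side stand the selenoxide `C1COC([Se:3](C2OCCO2)=[O:2])O1` and acetic acid `C[C:7]([OH:6])=[O:5]`. Two bonds are new there. Se3-O2 is drawn as a double bond, with O2 being the peroxide oxygen that bore H2. H2-O6 is the other new bond, and it puts the acid's hydroxyl group on the oxygen that was the carbonyl oxygen of the peracid. Two bonds are gone: O2-O5, the link between the two peroxide oxygens, and O2-H2. On the right O2 is bound to Se3 alone. At the carboxyl carbon the drawing changes as well: C7-O6 drops to a single bond, O5-C7 rises to a double bond, and O5 is the carbonyl oxygen of the acid. No atom on either side is drawn with a formal charge.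

The class is one in which two molecules become two others; a reaction energy here is the product side's energy less the reactant side's, taken between the separate, relaxed molecules of the two sides; a single level serves throughout, B3LYP-D3(BJ)/def2-SVP in the gas phase, for geometries and harmonic frequencies too. In electronic energy the reaction energy is -24.5 kcal/mol, with zero-point energy -24.8 kcal/mol: this step's correction comes to -0.3 kcal/mol. The correction is a change in zero-point energy, the energy that every vibration keeps even at absolute zero: the product side's zero-point energy less the reactant side's. Leaving the class aside and counting all 2,488 computed steps in which two molecules become two others, none larger than 24 non-hydrogen atoms, the middle one of the corrections is +1.2 kcal/mol; four in five stay between -0.2 kcal/mol and +1.8 kcal/mol; for a similar step of a class not counted here the rule by the count of molecules lets the electronic reaction energy stand as the estimate; margin 1.8 kcal/mol. A step run backwards has the opposite correction, though, so that estimate holds only for steps like those counted. Counting this class alone, 48 steps give a median correction of -0.3 kcal/mol, four in five between -0.5 kcal/mol and -0.1 kcal/mol; this step's own correction lies inside that range. On a further step of the class the estimate of the reaction energy with zero-point energy is its electronic reaction energy less 0.3 kcal/mol, with a margin of 0.2 kcal/mol (how far that range reaches from its median: at least four in five of the counted steps stay within that margin); what the margin covers is the correction's spread, not the error of a reaction energy; 0.2 kcal/mol on a median correction of 0.3 kcal/mol: more than half: what the class adds for a further step is the direction of the correction more than a number. Worked on this step, the rule by the count of molecules keeps -24.5 kcal/mol; the calculation has -24.8 kcal/mol; the two lie 0.3 kcal/mol apart, inside the count's margin of 1.8 kcal/mol. The class's rule on this step: -24.5 kcal/mol less 0.3 kcal/mol gives -24.8 kcal/mol, which is the computed value to the tenth; on this step the class's rule is the closer of the two.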